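`CC[CH:9]=[C:6]=O.ClC=[C:5]=[O:2]`

An ethyl group sits on C9 and a chlorine on the carbon next to C5 in the step `CC[CH:9]=[C:6]=O.ClC=[C:5]=[O:2]>>CC[C@H:9]1[C:6](=O)[O:2]/[C:5]1=C/Cl`. The step drawn here, read from left to right, is a [2+2] cycloaddition of two ketenes to a 4-alkylidene beta-lactone (the diketene type). The left side holds two separate molecules: ethylketene, `CC[CH:9]=[C:6]=O`, in which C9 is doubly bonded to the ketene carbon C6, and chloroketene, `ClC=[C:5]=[O:2]`, in which the central carbon C5 is doubly bonded to O2. The right side holds one molecule, `CC[C@H:9]1[C:6](=O)[O:2]/[C:5]1=C/Cl`, with a four-membered ring. Two bonds are new on the product side: C9-C5 forms between the ethyl-bearing carbon of one ketene and the central carbon of the other, and C6-O2 forms between the central carbon of ethylketene and the oxygen of chloroketene. C9-C6 drops to a single bond, and C5-O2 drops to a single bond. In the product, C9 is drawn as a stereocentre with a defined configuration. The carbonyl oxygen on C6 stands outside the ring, as does the chlorine-bearing carbon on C5, whose double bond is drawn with a defined geometry. A single level serves throughout, B3LYP-D3(BJ)/def2-SVP in the gas phase, for geometries and harmonic frequencies too; in this class two molecules become one; each reaction energy is the difference between the separate, relaxed molecules of the two sides: what the product side has, less what the reactant side has; each species counts as an ideal gas at 1 atm, 298.15 K. In electronic energy the reaction energy is -37.7 kcal/mol, in free energy -19.9 kcal/mol: this step's correction comes to +17.8 kcal/mol. +14.6 kcal/mol is the entropy term by itself: two freely moving molecules have become one, which trades translation and rotation for vibration; zero-point energy and thermal enthalpy make up the other +3.2 kcal/mol of the correction. For the 22,021 computed steps of whatever class in which two molecules become one, the largest with 28 non-hydrogen atoms, around a median of +18.1 kcal/mol, four in five of the corrections lie from +16.1 kcal/mol to +19.7 kcal/mol; for a similar step of a class not counted here: add 18.1 kcal/mol to its electronic reaction energy; margin 2.0 kcal/mol. That count is mostly of cycloadditions, though, and a whole class of any kind can lie outside its margin, often at about 15 kcal/mol. +17.4 kcal/mol is the median correction of 134 counted steps of this one class; four in five of them lie from +16.9 kcal/mol to +18.1 kcal/mol; the step told here stands inside that range. To estimate the reaction energy in free energy of a further step of this class, add 17.4 kcal/mol to its electronic reaction energy and allow 0.7 kcal/mol, as far as that range reaches from the median; a margin here is on the correction alone, not on the reaction energy's own accuracy. This step by the coarser rule: -19.6 kcal/mol, against -19.9 kcal/mol from the calculation, a gap of 0.3 kcal/mol, inside that rule's margin of 2.0 kcal/mol. With the class's median instead, -37.7 kcal/mol plus 17.4 kcal/mol makes -20.3 kcal/mol, 0.4 kcal/mol away from the computed -19.9 kcal/mol, inside the class's margin of 0.7 kcal/mol; of the two the rule by the count of molecules lands nearer.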